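What could the forecaster see, and what not? It had the drawn structures, the list of bonds that change, and the level and medium asked about; it had no number from the calculation. The structures are `[CH2:2]=[CH:8]C` and `C[C:6](=[O:5])[O:9][OH:1]`, and partner A is `[CH2:2]=[CH:8]C`, which bears C2 and C8, and partner B is `C[C:6](=[O:5])[O:9][OH:1]`, which bears O1, O5, C6, O9 and H1. Read as drawn, O1 ends up in a three-membered ring with C2 and C8, so C2-O1 forms and C8-O1 forms. The peroxide bond O1-O9 breaks. The hydrogen leaves its oxygen, so O1-H1 breaks, and H1-O5 forms on the carbonyl oxygen. The products are `C[C@@H]1CO1` and `CC(=O)O`.

From this the forecaster reasoned that all the bond changes would happen in one transition state. It reasoned that the methyl group on C8 should help the attack, and that the methyl group on C6 should push the barrier up again. The forecaster concluded that a neutral transfer of this kind should cost a middling amount of energy above the complex. For the geometry it expected the peroxide bond to be clearly stretched from its resting length. It expected the bond from O1 to the terminal carbon C2 to be still long. The forecaster judged that progress in the breaking bond beside long forming bonds should place the transition state in the middle of the path.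

What has to be known to test this? The geometry of the saddle point comes before anything else. Where does the peroxide bond start? The optimised complex has O1-O9 at 1.43 Å at the reactant end of the path. At the saddle point one finds O1-O9 at 1.85 Å at the transition state. On this bond, the forecast of 1.87 Å for O1-O9 is 0.02 Å longer than the calculated value and counts as a hit. The next distance to ask for is that from O1 to the terminal carbon, and the computed structure shows C2-O1 at 2.05 Å. The forecast of 2.05 Å for C2-O1 is exactly the calculated value and counts as a hit. What of the other carbon? In the calculation, C2-O1 at the transition state, 2.05 Å, and C8-O1, 2.07 Å, are about the same. And where is the hydrogen at this point? Here H1-O5 at the transition state, 1.59 Å, is longer than O1-H1, 1.02 Å.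

Distances alone do not say how much of each bond is there. A second measure is needed, and its meaning must be fixed: the charges are IAO charges and the bond orders are of Wiberg's kind, in the IAO basis, at B3LYP-D3(BJ)/def2-SVP. By that measure O1-O9 has covered 48% of the way to its product bond order at the transition state, and C2-O1 has covered 36% of the way to its product bond order. For the hydrogen, H1-O5 has covered 17% of the way to its product bond order, while O1-H1 has covered 13% of the way to its product bond order. Does electron density pass between the molecules meanwhile? The charges say that partner A has given up 0.33 e of charge at the transition state. What does all this come to for the whole set of bonds? The answer is that on average the several forming and breaking bonds stand at 29% of their change in bond order at the transition state. As to the place of the saddle point on the path, the blind forecast that the transition state would be central does not hold: the transition state is early.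

The height remains. Before any energy is quoted the convention must be known: unless something else is named, an energy here is an electronic energy at ωB97M-V/def2-TZVP on geometries from B3LYP-D3(BJ)/def2-SVP in the gas phase, and a barrier is counted from the complex of the two partners. How much does the answer depend on the functional? On the same geometry a first method yields a barrier of 19.5 kcal/mol in electronic energy above the complex of the two partners at B3LYP-D3(BJ)/def2-SVP in the gas phase. A second one arrives at a barrier of 21.3 kcal/mol in electronic energy above the complex of the two partners at PBE0-D3(BJ)/def2-TZVP//B3LYP-D3(BJ)/def2-SVP in the gas phase. A third functional brings a barrier of 27.3 kcal/mol in electronic energy above the complex of the two partners at ωB97X-D/def2-TZVP//B3LYP-D3(BJ)/def2-SVP in the gas phase. The value that was asked about is a barrier of 28.1 kcal/mol in electronic energy above the complex of the two partners at ωB97M-V/def2-TZVP//B3LYP-D3(BJ)/def2-SVP in the gas phase. Set against this number, the blind forecast of 16.0 kcal/mol for the barrier in electronic energy above the complex of the two partners at ωB97M-V/def2-TZVP//B3LYP-D3(BJ)/def2-SVP in the gas phase lies 12.1 kcal/mol under the calculated value.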